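Note to self, start with the groups as drawn: in `C1CCN(/[CH:5]=[CH:1]/[CH:2]=[CH:9]\[CH:7]=[CH2:4])C1>>C1CCN([C@@H:5]2[CH2:4][CH:7]=[CH:9][CH:2]=[CH:1]2)C1` a pyrrolidine ring sits on C5, bonded there through its nitrogen. The step drawn here, read from left to right, is a 6 pi electrocyclic ring closure.

The reactant `[CH2:4]=[CH:7]/[CH:9]=[CH:2]\[CH:1]=[CH:5]\N1CCCC1` is a conjugated triene, an open chain of six carbons with the pyrrolidine ring at one end and a methylene at the other. Its double bonds are C5-C1, C2-C9 and C7-C4, and its single bonds within the chain are C2-C1 and C7-C9. The pyrrolidine ring holds four carbons and the nitrogen, and its nitrogen carries no hydrogen. C5 carries that nitrogen and one hydrogen. C1, C2, C9 and C7 each carry one hydrogen and no other group. C4 carries two hydrogens. As drawn, C5-C1 is trans, with the nitrogen and C2 on opposite sides, and the middle double bond C2-C9 is cis, with C1 and C7 on the same side.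

The two chain ends, C4 and C5, are the atoms that join: C4-C5 forms, and it is the one new bond of the step. Nothing breaks. The other five bonds that change stay in place with a new order. C4-C7 drops to a single bond, C9-C2 drops to a single bond and C1-C5 drops to a single bond. C7-C9 rises to a double bond and C2-C1 rises to a double bond. No atom enters or leaves, so reactant and product are isomers.

New in `[CH:9]1=[CH:7][CH2:4][C@@H:5](N2CCCC2)[CH:1]=[CH:2]1` is a six-membered carbon ring with two double bonds. C5 now bears the pyrrolidine nitrogen, one hydrogen and two ring carbons, and it is drawn as a stereocentre of one configuration.

Both barriers count from the reactant at its lowest located minimum, at B3LYP-D3(BJ)/def2-SVP, with geometries and harmonic frequencies of that level, as an ideal gas at 298.15 K and 1 atm; in this class one molecule passes through the saddle point. From electronic to Gibbs free energy a barrier adds three changes: zero-point energy, thermal enthalpy, and entropy times minus the temperature. This reaction's barrier: 27.8 kcal/mol in electronic energy, 28.7 kcal/mol in free energy; the correction is +0.9 kcal/mol. The entropy term alone comes to +1.9 kcal/mol: a single molecule keeps its translation and nearly all its rotation on the way to the saddle point. Four in five of 173 counted reactions of the class show a correction from 0.0 kcal/mol to +1.3 kcal/mol, median +0.8 kcal/mol; here it lies inside that range. A margin of 0.8 kcal/mol around the electronic barrier plus 0.8 kcal/mol took in at least four in five of these reactions: keep it for a further reaction. Here: 27.8 kcal/mol plus 0.8 kcal/mol makes 28.6 kcal/mol, against 28.7 kcal/mol computed: 0.1 kcal/mol apart, inside the margin.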